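A: Which bonds have to be made and broken in `COc1ccc([SiH2:5][C:8](C)=[O:6])cc1>>COc1ccc([SiH2:5][O:6][C:8]C)cc1`, and what stands on each side of it?

B: Si5-O6 has to be made and Si5-C8 has to be broken. The step drawn here, read from left to right, is a 1,2-shift of silicon from carbon to oxygen in an acylsilane. On the left stands `COc1ccc([SiH2:5][C:8](C)=[O:6])cc1`. Its Si5 bears two hydrogens and a para-methoxyphenyl ring, and its fourth bond runs to C8, the carbonyl carbon of an acetyl group, with O6 as the carbonyl oxygen. On the right stands `C[C:8][O:6][SiH2:5]c1ccc(OC)cc1`, in which O6 bridges Si5 and C8, and C8-O6 drops to a single bond. Now count the bonds at each reacting atom. O6 has two on both sides: a double bond to C8 on the left, single bonds to C8 and to Si5 on the right. Si5 has four on both sides, with O6 in the place that C8 held. C8 has four on the left, the double bond to O6 counted as two, and on the right it has two, one to O6 and one to its methyl carbon. C8 carries no formal charge there, so the product as drawn is a siloxycarbene, with C8 as its carbene carbon.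

Energies, geometries and harmonic frequencies alike come from B3LYP-D3(BJ)/def2-SVP, gas phase; the two reaction energies told here are taken between the reactant and the product, each at its lowest located minimum, as the product side's energy less the reactant side's; in this class one molecule becomes another. A correction of -0.6 kcal/mol leads from this step's reaction energy of 32.4 kcal/mol in electronic energy to 31.8 kcal/mol with zero-point energy. Zero-point energy is what vibrations hold even at absolute zero; no molecule is gained or lost here, so the correction reflects stiffer or softer vibrations, not more or fewer of them. Across all classes, over 14,077 computed steps in which one molecule becomes another (none larger than 26 non-hydrogen atoms), the corrections centre on a median of 0.0 kcal/mol, with four in five between -0.9 kcal/mol and +1.8 kcal/mol; so a step of no known class is estimated by its electronic reaction energy unchanged, with 1.8 kcal/mol as the margin. Narrowed to this class (105 counted steps) the median correction is -0.7 kcal/mol and four in five fall between -0.9 kcal/mol and -0.3 kcal/mol; this step lies inside that range. The reaction energy with zero-point energy of a further step of this class is estimated by its electronic reaction energy less 0.7 kcal/mol, the margin being 0.4 kcal/mol, as far as that range reaches from the median; the two margins come from how far the corrections scatter; the error of the level itself is in neither. On this step the coarser rule adds nothing: 32.4 kcal/mol against 31.8 kcal/mol computed, 0.6 kcal/mol apart, inside the coarser rule's margin of 1.8 kcal/mol. The class's rule on this step: 32.4 kcal/mol less 0.7 kcal/mol gives 31.7 kcal/mol, 0.1 kcal/mol from the computed 31.8 kcal/mol, inside the class's margin of 0.4 kcal/mol; on this step the class's rule is the closer of the two.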